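`O=[N+]([O-])[C:10]1=[C:2](C(F)(F)F)[O:1][C:3](=[O:4])[C:7]1=[O:5]`

On the ring carbons, C10 carries a nitro group, and its neighbour C2 carries a trifluoromethyl group and the ring oxygen O1. C10 and C2 share the one carbon-carbon double bond of the ring. On the other side of C10 stands C7, a ketone carbonyl carbon with O5 on it. Beyond C7 stands C3, a carbonyl carbon with O4 on it, bonded to O1 as in a cyclic ester. The reaction as drawn is `O=[N+]([O-])[C:10]1=[C:2](C(F)(F)F)[O:1][C:3](=[O:4])[C:7]1=[O:5]>>[O+:4]#[C-:3].O=[N+]([O-])[C:10]([C:2](C(F)(F)F)=[O:1])=[C:7]=[O:5]`. The step drawn here, read from left to right, is a loss of carbon monoxide from a furan-2,3-dione to an alpha-oxoketene.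

The starting material, `[O:4]=[C:3]1[O:1][C:2](C(F)(F)F)=[C:10]([N+](=O)[O-])[C:7]1=[O:5]`, is a five-membered ring of four carbons and one oxygen, and it has no hydrogen at all. Its two carbonyl carbons, C3 and C7, are directly bonded to each other. The fragment that leaves is C3 with O4. Two bonds break, and they are the two that hold C3 in the ring: O1-C3 and C3-C7. C3 keeps O4 alone, and C3-O4 rises to the triple bond of carbon monoxide, `[C-]#[O+]`. What remains is the open chain `[O:5]=[C:7]=[C:10]([C:2](=[O:1])C(F)(F)F)[N+](=O)[O-]`. In it, O1-C2 rises to a double bond, and C2 is a ketone carbon bearing the trifluoromethyl group. C7-C10 rises to a double bond, and C10-C2 drops to a single bond. C7 now bears O5 and C10 as the central carbon of the ketene unit, and C10 bears the nitro group, C2 and C7.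

Electronic energies in the gas phase, barriers from the reactant at its lowest located minimum; both levels on geometries from B3LYP-D3(BJ)/def2-SVP. The barrier of this step: 22.2 kcal/mol at M06-2X/def2-TZVP; 22.1 kcal/mol at ωB97M-V/def2-TZVP; the move, -0.1 kcal/mol. That move has a median of -1.0 kcal/mol in its class (219 steps computed alike) and runs from -1.5 kcal/mol to -0.4 kcal/mol in eight of ten: this step lies over the upper end of that span. The barrier at M06-2X/def2-TZVP with the class's median added came within 0.6 kcal/mol of the barrier at ωB97M-V/def2-TZVP in eight of ten or more of these steps: allow for as much on a next step of the class. On this step itself 22.2 kcal/mol with the median added gives 21.2 kcal/mol, 0.9 kcal/mol from the 22.1 kcal/mol at ωB97M-V/def2-TZVP: outside that allowance.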